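`NC(=O)[C:1]([CH2:6][O:2][CH:7]=[CH2:3])=[CH2:5]`

Start with what sits on the reacting atoms. C1 carries the carboxamide group and is double-bonded to the methylene end C5. C1 also holds C6, a methylene group tied to the ether oxygen O2. On the other side of O2 sits a vinyl group, with C7 on the oxygen and the methylene end C3 at its tip. So the amide group stands on the middle carbon of the allyl part, next to both C5 and C6, and only hydrogen sits on C3 and C7.

The step as drawn is `NC(=O)[C:1]([CH2:6][O:2][CH:7]=[CH2:3])=[CH2:5]>>NC(=O)[C:1](=[CH2:6])[CH2:5][CH2:3][CH:7]=[O:2]`. The step drawn here, read from left to right, is a Claisen-type [3,3]-sigmatropic rearrangement of an allyl vinyl or allyl aryl ether, sulfide or amine. Read from the drawing, C3-C5 forms and O2-C6 breaks. C7-O2 rises to a double bond and C6-C1 rises to a double bond, while C3-C7 drops to a single bond and C1-C5 drops to a single bond. The product is an aldehyde at C7 with the carboxamide group still on C1. Counting C5, C1, C6, O2, C7 and C3 gives the ring of six atoms in which the bonds change, and the transition state here is a chair.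

The forecaster reasoned that the carboxamide group on C1 would help the break at O2-C6 through conjugated allylic character growing across C1 and C6. The forecaster expected O2-C6 to change before C3-C5. The forecaster argued that this help should put the barrier a little below that of an unsubstituted allyl vinyl ether. The forecaster judged the transition state central, and it expected a single stage with no intermediate.

Now to the calculation. What follows is electronic energy at B3LYP-D3(BJ)/def2-SVP in the gas phase wherever nothing else is named, with each barrier counted from the minimum at the reactant end of the path. By bond order is meant the Wiberg bond order in the IAO basis, by charge the IAO charge.

The two bonds to watch are C3-C5 and O2-C6: 3% into the stretch of the path in which the bonds change, the electronic energy at B3LYP-D3(BJ)/def2-SVP in the gas phase stands at 12.6 kcal/mol above the minimum at the reactant end of the path; C3-C5 is 2.71 Å long (bond order 0.05), O2-C6 is 1.48 Å long (0.87).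

Where does the transition state lie? The transition state comes at 41% of the stretch of the path in which the bonds change. The blind forecast that the transition state would be central holds: judged by how far the bond changes have come at the transition state, 42% on average (under 40% early, over 60% late), the transition state is central; the per cent of the stretch says where it lies on the way, which is another measure.

How high is the climb? The calculation gives a 30.1 kcal/mol barrier in electronic energy above the minimum at the reactant end of the path at ωB97M-V/def2-TZVP//B3LYP-D3(BJ)/def2-SVP in the gas phase. A second figure for the same climb is a 25.7 kcal/mol barrier in electronic energy above the minimum at the reactant end of the path at B3LYP-D3(BJ)/def2-SVP in the gas phase. The blind forecast of 27.0 kcal/mol for the barrier in electronic energy above the minimum at the reactant end of the path at B3LYP-D3(BJ)/def2-SVP in the gas phase came out 1.3 kcal/mol too high, which counts as a hit.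

Do C3-C5 and O2-C6 change together or one after the other? The blind forecast that O2-C6 would change before C3-C5 along the path has the numbers leaning in its favour: they put O2-C6 ahead, though not by enough on every measure for a firm call. At the transition state, O2-C6 is further along than C3-C5. Bond by bond, O2-C6 reaches half of its change at 40% of the stretch of the path in which the bonds change, and C3-C5 reaches half of its change at 55% of that stretch.

Then look again at C3-C5 and O2-C6: 51% into the stretch of the path in which the bonds change, the electronic energy at B3LYP-D3(BJ)/def2-SVP in the gas phase stands at 24.4 kcal/mol above the minimum at the reactant end of the path; C3-C5 is 2.25 Å long (bond order 0.44), O2-C6 is 2.03 Å long (0.31).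

The point at 51% of that stretch is not the path's end: its energy stands 41.3 kcal/mol above the minimum at the product end of the path. For the whole step the calculation has a reaction energy of -16.9 kcal/mol in electronic energy between the minima at the two ends of the path at B3LYP-D3(BJ)/def2-SVP in the gas phase. The blind forecast that the path would run in one stage holds: the path runs in one stage.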